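`C[Si](C)(C)/[CH:1]=[CH:5]/[CH2:7][O:2][C:8]#[N:4]`

Reading the reactant off as drawn: a trimethylsilyl group sits on C1, one end of the alkene C5-C1, and C1 also carries one hydrogen. The other alkene carbon, C5, carries one hydrogen and the methylene carbon C7. C7 bears two hydrogens and is joined to O2. O2 is joined to C8, the carbon of the cyanate group, and a triple bond links C8 to the terminal nitrogen N4. Nothing else is attached at O2, C8 or N4.

The step as drawn: `C[Si](C)(C)/[CH:1]=[CH:5]/[CH2:7][O:2][C:8]#[N:4]>>C[Si](C)(C)[C@H:1]([CH:5]=[CH2:7])[N:4]=[C:8]=[O:2]`. As drawn, from left to right, this step is a [3,3]-sigmatropic rearrangement of an allylic cyanate or thiocyanate to an isocyanate or isothiocyanate.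

One molecule goes in and one comes out, an isomer of the reactant, and the trimethylsilyl group stays untouched on C1. The atoms taking part are C1, C5, C7, O2, C8 and N4. N4-C1 is the new bond, and O2-C7 breaks. C7-C5 rises to a double bond, and C5-C1 drops to a single bond. C8-O2 rises to a double bond, and N4-C8 drops from a triple to a double bond. At the saddle point the reacting atoms form a ring of six atoms, running C1, C5, C7, O2, C8, N4 and back to C1.

In the product C1 is a stereocentre as drawn, bearing the trimethylsilyl group, one hydrogen, N4 and C5. C5 and C7 make up a terminal vinyl group, and N4, C8 and O2 make up the isocyanate group.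

Gas phase, electronic energies, barriers from the reactant at its lowest located minimum; the geometries come from B3LYP-D3(BJ)/def2-SVP. Between B3LYP-D3(BJ)/def2-SVP and B3LYP-D3(BJ)/def2-TZVP this step's barrier moves by -1.0 kcal/mol: from 11.7 kcal/mol to 10.7 kcal/mol. The 165 steps of its class computed alike show -2.1 kcal/mol in the median for that change, eight of ten between -2.6 kcal/mol and -0.8 kcal/mol: this step lies inside that span. The barrier at B3LYP-D3(BJ)/def2-SVP with the class's median added came within 1.3 kcal/mol of the barrier at B3LYP-D3(BJ)/def2-TZVP in eight of ten or more of these steps: allow for as much on a next step of the class. This step's own sum, 9.6 kcal/mol, misses its barrier at B3LYP-D3(BJ)/def2-TZVP by 1.1 kcal/mol: within the allowance; with nothing added the two barriers lie 1.0 kcal/mol apart; this step is itself among the 165 steps counted.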